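Before I think about conditions, I look at what sits around the reacting atoms in the drawing: `c1(nc(O)c2c(n1)[n:5]cc(n2)C#Cc1ccccc1)N.[Br:1][CH2:8]c1ccc(cc1)F>>[CH2:8](c1ccc(F)cc1)[n+:5]1c2nc(N)nc(c2nc(c1)C#Cc1ccccc1)O.[Br-:1]`. The substrate is a pair of fused six-membered rings. N5 is a ring nitrogen with no hydrogen on it. One neighbour of N5 is a ring carbon bearing a single hydrogen, and the next carbon along carries the phenylethynyl group. The other neighbour of N5 is a ring-fusion carbon, and the amino and hydroxy groups sit on the second ring. In the fluorobenzyl bromide, C8 is a methylene with Br1 on one side and a benzene ring on the other, and the fluorine stands opposite that methylene on the ring. In this step N5-C8 forms and C8-Br1 breaks. In the product N5 carries a formal positive charge, and Br1 is a bromide ion.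

The drawing shows a halide displacement at carbon by the ring nitrogen of a pyridine-type heteroarene.

Two practical questions are open. What is the barrier, and how much does the answer change with the kind of energy and with where the count begins?

For the numbers, values are gas-phase electronic energy, measured from the isolated molecules, save where noted. OrbMol v2 (a neural network potential) gave the energies and structures. The calculation gives this step a 25.9 kcal/mol barrier above the isolated molecules, in electronic energy. A single starting conformer underlies the barrier.

Next comes the kind of energy. In the treatment of low modes after Grimme, each vibration's entropy lies between that of a harmonic oscillator and that of a free rotor, nearer the rotor the softer the vibration, while zero-point energy and enthalpy stay harmonic. Turning to free energy, free energy (1 atm, 298 K, low modes treated after Grimme) instead of electronic energy lifts the barrier from the separate molecules by 15.1 kcal/mol. That puts the step at a 41.0 kcal/mol barrier above the separate molecules, in free energy.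

Now for where the count begins. Two partners offer two places: the molecules apart, or the pair once they have come together. The other count gives a 33.2 kcal/mol barrier above the partners' complex, in electronic energy. Counting from the complex of the two partners instead of the separated molecules puts 7.3 kcal/mol on the electronic barrier. The free-energy counterpart is a 34.4 kcal/mol barrier above the partners' complex, in free energy. The potential was trained to match ωB97M-V with def2-TZVPD.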